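`N#[C:7][O:9][CH2:4][O:3]O`

Both reactants carry a cyano group whose carbon, C7, is bonded through O9 to the methylene carbon C4, and C4 bears O3. In `N#[C:7][O:9][CH2:4][O:3]O` the group on O3 is hydroxy; in `N#[C:7][O:9][CH2:4][OH:3]` it is hydrogen. The varied group therefore sits directly on a reacting atom, the oxygen that exchanges one carbon partner for another. In each member O3-C7 forms, O9-C7 breaks and C4-O3 breaks, and the four reacting atoms make up a ring of four at the saddle point. The products are `C=O` in both cases, with `N#COO` from the hydroxy member and `N#CO` from the hydrogen member.

From the structures alone, the forecaster reasoned that an oxygen bearing a second oxygen should attack the cyano carbon more readily than a plain alcohol oxygen. It reasoned that the lone pairs of the neighbouring oxygen would raise the ground state of the attacking oxygen and would be relieved as the new bond develops. The forecaster argued that the extra oxygen would also draw density away and weaken the bond to the methylene carbon. The forecaster thought that the outer hydroxyl hydrogen could add a stabilising contact to the cyano nitrogen or the ring oxygen. An inductive dulling of the attacking lone pair was expected to count for little against these effects.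

The question is one of energies, and the convention comes with it: unless something else is named, an energy here is an electronic energy at B3LYP-D3/TZVP in the gas phase, and a barrier is counted from the reactant as the data set optimised it on its own. The energies are the RGD1 data set's own, at B3LYP-D3/TZVP; the set assigned each saddle point to its reaction with a trained classifier and reports no path followed from any of them at a DFT level; bond orders and charges are ours, at B3LYP-D3(BJ)/def2-SVP on the data set's geometries. For the two barriers the calculation gives this result: the barrier in electronic energy at B3LYP-D3/TZVP in the gas phase (above the reactant as the data set optimised it on its own) of the hydroxy member and that of the hydrogen member lie 0.2 kcal/mol apart, which counts as about the same. On which member has the advantage: the blind forecast that the hydroxy member would have the lower barrier does not hold: the barrier in electronic energy at B3LYP-D3/TZVP in the gas phase (above the reactant as the data set optimised it on its own) for the hydrogen member, 69.3 kcal/mol, and that for the hydroxy member, 69.1 kcal/mol, are about the same.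

The saddle points are described next by lengths and charges; charges are IAO charges and bond orders are Wiberg bond orders in the IAO basis, at B3LYP-D3(BJ)/def2-SVP on the data set's geometries. The varied group stands on O3. The charge there is the natural quantity to ask about, and the calculation finds that the charge on O3 at the transition state of the hydrogen member, -0.36 e, is more negative than that at the transition state of the hydroxy member, -0.10 e. For the remaining quantities of the ring, the two members are about the same in the O3-C7 distance, the O9-C7 distance, the C4-O3 distance, the charge on C7, the charge on O9 and the charge on C4, all at the transition state. Within the hydroxy member, O3-C7 at the transition state of the hydroxy member, 1.51 Å, is shorter than O9-C7, 1.67 Å, and O9-C7 at the transition state of the hydroxy member, 1.67 Å, is shorter than C4-O3, 1.73 Å. Within the hydrogen member, O3-C7 at the transition state of the hydrogen member, 1.49 Å, is shorter than O9-C7, 1.64 Å, and C4-O3 at the transition state of the hydrogen member, 1.72 Å, is longer than O9-C7, 1.64 Å. On the two breaking bonds of that member, O9-C7 and C4-O3 are about equally far along at the transition state of the hydrogen member. As to position, the transition state is central in both members. For the product side the calculation finds that the reaction energy in electronic energy at B3LYP-D3/TZVP in the gas phase (between the molecules of the two sides, each as the data set optimised it on its own) for the hydrogen member, 14.8 kcal/mol, is lower than that for the hydroxy member, 21.3 kcal/mol.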